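`C[n:9]1[n:8][n:7][c:3](-c2cccc(F)c2)[n:4]1`

Two bonds have to break, C3-N7 and N9-N8, and none has to be made between atoms that were apart: `C[n:9]1[n:8][n:7][c:3](-c2cccc(F)c2)[n:4]1>>C[N-:9][N+:4]#[C:3]c1cccc(F)c1.[N:8]#[N:7]`. The step drawn here, read from left to right, is a loss of dinitrogen from a 2-substituted tetrazole to a nitrile imine. The reactant `C[n:9]1[n:8][n:7][c:3](-c2cccc(F)c2)[n:4]1` contains a five-membered ring of four nitrogen atoms and one carbon atom. Within this ring, N9 is bonded to N8 and N4, N7 lies between N8 and C3, and C3 is bonded to N4. N9 bears a methyl group, and C3 bears a phenyl ring with a fluorine atom meta to the point of attachment. N4, N7 and N8 bear no substituent. The two breaks divide the tetrazole ring into two fragments: N7 with N8, and C3 with N4 and N9. The first fragment is dinitrogen, `[N:8]#[N:7]`, drawn with a triple bond N8-N7. The second is the open chain `C[N-:9][N+:4]#[C:3]c1cccc(F)c1`, in which C3 is triple-bonded to N4, N4 bears a formal positive charge and N9 a formal negative charge. The reactant and dinitrogen carry no formal charge, and the two opposite charges of the chain leave it neutral overall. Electronic energies in the gas phase are used throughout; the geometries come from B3LYP-D3(BJ)/def2-SVP and stay the same at both levels; a reaction energy is the difference between the separate, relaxed molecules of the two sides. This step's reaction energy is 28.5 kcal/mol at B3LYP-D3(BJ)/def2-SVP and 20.9 kcal/mol at B3LYP-D3(BJ)/def2-TZVP; the shift is -7.6 kcal/mol. Within the class, over 274 counted steps, the median shift is -7.1 kcal/mol, with eight of ten between -7.6 kcal/mol and -6.4 kcal/mol; among those counted, this step lies at the lower end of that span. For a further step in this class, its reaction energy at B3LYP-D3(BJ)/def2-SVP less 7.1 kcal/mol stands for the one at B3LYP-D3(BJ)/def2-TZVP, allowing 0.7 kcal/mol, as far as that span reaches from the median; such a margin covers the move from one level to the other and says nothing of the error left at the second. For this step the rule yields 28.5 kcal/mol less 7.1 kcal/mol, that is 21.4 kcal/mol, where B3LYP-D3(BJ)/def2-TZVP gives 20.9 kcal/mol, a gap of 0.5 kcal/mol, inside the margin.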